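The bonds to be made in `[CH:6]#[N+:1][S-:5].C[CH:3]=[O:2]>>C[C@@H:3]1[S:5][N:1]=[CH:6][O:2]1` are C6-O2 and S5-C3, and what has to give way is bond order in C6-N1 and O2-C3, with no bond broken outright. The step drawn here, read from left to right, is a 1,3-dipolar cycloaddition of a nitrile sulfide to a carbonyl group. The nitrile sulfide `[CH:6]#[N+:1][S-:5]` is a chain of three heavy atoms. C6 carries one hydrogen and is triply bonded to N1; N1 bears a formal positive charge and is singly bonded to S5; S5 stands at the end of the chain and bears a formal negative charge. The partner `C[CH:3]=[O:2]` is acetaldehyde. Its carbonyl carbon, C3, carries a methyl group and a hydrogen, and O2 is doubly bonded to C3 and bears nothing else. That methyl group is the one carbon substituent in the system; beyond it, only hydrogens sit at the carbon atoms that react. The pairing as drawn is crosswise: the terminal sulfur of one molecule meets the carbonyl carbon of the other, and the carbonyl oxygen meets the carbon of the nitrile sulfide. S5-C3 forms, and C6-O2 forms in the same step. C6-N1 drops from a triple to a double bond, and O2-C3 drops to a single bond. The nitrogen-sulfur link stays in place. The product `C[C@H:3]1[O:2][CH:6]=[N:1][S:5]1` is a five-membered ring of two carbons, oxygen, sulfur and nitrogen, and it bears no formal charge. C3 is now a stereocentre, drawn in one configuration, and C6 keeps its hydrogen. The geometries come from B3LYP-D3(BJ)/def2-SVP; the barriers, electronic energies in the gas phase, count from the separated molecules. 3.8 kcal/mol at B3LYP-D3(BJ)/def2-SVP, 6.2 kcal/mol at ωB97M-V/def2-TZVP: this step's barrier moves by +2.4 kcal/mol between the two. Over 42 steps of the class, computed alike, that change has a median of +2.8 kcal/mol; its middle eight tenths run from +2.0 kcal/mol to +3.9 kcal/mol: this step lies inside that span. Add the class's median to a barrier at B3LYP-D3(BJ)/def2-SVP: in eight of ten or more of these steps the sum lay within 1.1 kcal/mol of the barrier at ωB97M-V/def2-TZVP; on a next step of the class allow for as much. On this step itself 3.8 kcal/mol with the median added gives 6.6 kcal/mol, 0.4 kcal/mol from the 6.2 kcal/mol at ωB97M-V/def2-TZVP: within that allowance; without the median added the miss is 2.4 kcal/mol; this step is itself among the 42 steps counted.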